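Groups on the reacting atoms, as drawn. The imine `CS(=O)(=O)/[N:1]=[CH:3]/C` carries a methanesulfonyl group on N1, attached through its sulfur. C3 carries a methyl group and one hydrogen, and a double bond links N1 and C3. The partner `[BH3-:4][NH3+:5]` is ammonia borane: B4 and N5 are joined by a single bond, with a formal minus charge on B4 and a formal plus charge on N5. B4 bears three hydrogens, H4 among them. N5 also bears three, H5 among them. Apart from each other, B4 and N5 have only hydrogens on them, with no carbon group on either atom.

The whole step as drawn: `[BH3-:4][NH3+:5].CS(=O)(=O)/[N:1]=[CH:3]/C>>[BH2:4][NH2:5].CS(=O)(=O)[NH:1][CH2:3]C`.

As drawn, from left to right, this step is a transfer of two hydrogens from an amine borane to an imine.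

Now the account, atom by atom, for my later self. Two bonds form and two break. On the nitrogen side of the borane, H5-N5 breaks and H5-N1 forms. On the boron side, B4-H4 breaks and H4-C3 forms. The hydrogen taken from boron therefore ends on carbon, and the one taken from nitrogen ends on nitrogen. Each end of the imine double bond receives one hydrogen, and C3-N1 drops to a single bond.

Neighbour counts are a quick check. C3 has three neighbours in the imine and four in the product `C[CH2:3][NH:1]S(C)(=O)=O`, where it and its methyl group make up an ethyl group on N1. N1 goes from two neighbours to three: sulfur, C3 and H5. That product is a sulfonamide. In the other product, `[BH2:4][NH2:5]`, B4 and N5 each keep two hydrogens and have three neighbours apiece, down from four, and the formal charges are gone. B4-N5 is drawn as a single bond on both sides of the arrow. The methanesulfonyl group and the methyl group on C3 come through intact, as their own bonds appear unchanged on both sides.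

Energies are electronic, at B3LYP-D3(BJ)/def2-SVP in the gas phase, counted from the complex of the two partners; how far a bond has come means the share made of its change in Wiberg bond order between the path's two ends.

8.6 kcal/mol up to the saddle point, -24.4 kcal/mol from end to end of the path.

The saddle point in numbers: H5-N1 1.67 Å (bond order 0.18), H4-C3 1.39 Å (bond order 0.41), H5-N5 1.08 Å (bond order 0.72) and B4-H4 1.36 Å (bond order 0.52).

At the saddle point the four forming and breaking bonds have come 32% of their way on the mean; its class, 36 steps computed alike, has a median of 38%, with eight of ten from 36% to 41%: this step lies under the lower end of that span.

These steps split at their median reaction energy, -19.1 kcal/mol: the more downhill half has its saddle points at a median of 38%, the other half at 38%: in this class the two halves do not part clearly; this step is of the more downhill half.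

Three classes, computed alike and ordered by their median reaction energies, each with that median and, behind it, the median of how far the bonds have come at its saddle points: a retro-Diels-Alder loss of dinitrogen from the bicyclic adduct of an azine and an alkene, 196 steps: -35.2 kcal/mol, 39%; this step's class, 36 steps: -19.1 kcal/mol, 38%; a retro-hetero-Diels-Alder loss of carbon dioxide from a 3,6-dihydro-2-pyranone to a diene, 409 steps: -0.4 kcal/mol, 53%.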